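`Brc1cncc(C[C:6](c2ccco2)=[O:5])c1.[IrH+:3]1<-2<-3<-4<-5(<-[NH:7](CC[O:4]1)C)<-[cH-]1[cH]5[cH]4[cH]3[cH]12`

Next to the metal Ir3 stand a hydride, H3, and the amine nitrogen N7, which also holds H7 and a methyl group, while an ethylene bridge joins N7 to O4 and closes a chelate ring. The partner is a ketone, with a furan ring on C6 and a methylene link to a bromopyridine ring. `Brc1cncc(C[C:6](c2ccco2)=[O:5])c1.[IrH+:3]1<-2<-3<-4<-5(<-[NH:7](CC[O:4]1)C)<-[cH-]1[cH]5[cH]4[cH]3[cH]12>>Brc1cncc(C[C@@H:6](c2ccco2)[OH:5])c1.[Ir+:3]1<-2<-3<-4<-5([N:7](CC[O:4]1)C)<-[cH]1[cH-]2[cH]5[cH]4[cH]13`. In the starting complex Ir3 holds cyclopentadienyl and an amino alkoxide. A neural network potential named OrbMol v2 gave energies and geometries. An arrow marks a ligand atom that lends electrons to the metal, and neighbouring carbons with arrows are held side-on as one unit. The whole is neutral, as the charges drawn on the metal and on its ring cancel, and the two drawn molecules form one complex at the start and at the end. The step is a transfer of two hydrogens, one from iridium and one from nitrogen, to a carbonyl group. By the drawing, C6-H3 and O5-H7 form while Ir3-H3 and N7-H7 break. The ketone thereby becomes a secondary alcohol with a drawn stereocentre at C6, and the metal ends with its ring ligand and its chelate.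

The drawing leaves several matters open. Which way round do the partners meet? How far has each hydrogen travelled at the top? What becomes of the carbonyl group and of the chelate ring? How high is the barrier, and how does the finish stand against the outset?

In the arrangement computed, the aromatic ring on C6 faces the ring ligand of Ir3. Ir3-H3 is 1.59 Å at the outset and 1.98 Å at the top, and N7-H7 is 1.02 Å at the outset and 1.10 Å at the top. At the saddle point the hydride lies nearer to carbon than to the metal but still bridges both, and the proton is on the move. The angle Ir3-H3-C6 is 148° at the top. At the top C6-H3 is 1.22 Å, at the finish 1.10 Å, and O5-H7 is 0.98 Å at the finish. The saddle-point length of O5-H7 is left out, as the method fixes it less well. Along the former ketone, O5-C6 is 1.21 Å at the outset, 1.32 Å at the top and 1.42 Å at the finish. In the chelate ring, at the top Ir3-N7 reads 2.10 Å; it is 2.14 Å at the outset and 1.95 Å at the finish, and Ir3-O4 runs from 2.05 Å through 1.97 Å at the top to 1.96 Å.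

OrbMol v2 imitates ωB97M-V/def2-TZVPD; a small network trained at that level on similar steps corrected its electronic energies. The electronic energies include no zero-point energy, while a hydrogen moves in this step. Energies are gas-phase electronic energy, measured from the starting form. The path from the hydride complex and the ketone crosses a saddle point 19.1 kcal/mol above the start. The barrier counts from one conformer and arrangement of the partners, and a lower one is not ruled out. The end lies 3.4 kcal/mol above the start, which leaves a barrier that comes to 15.7 kcal/mol for the way back.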